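Look at the reactant with me: `C[CH:1](O)[O:7][CH:5]=[CH2:3]`. What sits on the reacting atoms? C1 carries a methyl group, a hydroxyl group, the hydrogen H1 and the ether oxygen O7. O7 is bonded on its other side to C5, and C5 is double bonded to the terminal methylene carbon C3. Now the product, `C[C-:1](O)/[O+:7]=[CH:5]\[CH3:3]`. H1 has left C1 and sits on C3, which is now a methyl carbon. As drawn, O7 bears a formal positive charge and is double bonded to C5, and C1 bears a formal negative charge next to its methyl and hydroxyl groups. So C1-H1 breaks, C3-H1 forms, and C5-C3 drops to a single bond.

What would you say about this step with the drawings alone? A forecaster who saw only the structures tried it. The forecaster reasoned that the cost would come from the electronic outcome of the transfer. It reasoned that neither the methyl nor the hydroxyl group on C1 could spread out a negative charge, and that the positive charge on O7 would be shared with C5. The forecaster thought that a product with separated charges, alone in the gas phase, should lie high above the neutral reactant. The transition state was therefore expected to look like that product, with the hydrogen largely handed over, and the barrier was expected to be high. On the sequence, the forecaster argued that C1-H1 would have to stretch before H1 could come close enough to C3 to bond, so the breaking bond should change earlier. With one saddle point and one continuous migration of the hydrogen, it expected a path in one stage.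

Now follow the path itself, from the reactant end. Two conventions before any value appears: the level is B3LYP-D3(BJ)/def2-SVP in the gas phase and the energies are given in electronic energy, unless something else is named; a barrier is counted from the minimum at the reactant end of the path. Also, by bond order is meant the Wiberg bond order in the IAO basis, by charge the IAO charge.

Where does H1 stand between its two carbons on the way up? In the calculation, at 25% of the stretch of the path in which the bonds change the electronic energy at B3LYP-D3(BJ)/def2-SVP in the gas phase is 47.4 kcal/mol above the minimum at the reactant end of the path, with C3-H1 at 1.58 Å (bond order 0.26), C1-H1 at 1.40 Å (0.65). Keep your eye on the same two bonds and move on to the region of the saddle point. There, at 48% of the stretch of the path in which the bonds change the electronic energy at B3LYP-D3(BJ)/def2-SVP in the gas phase is 59.3 kcal/mol above the minimum at the reactant end of the path, with C3-H1 at 1.24 Å (bond order 0.68), C1-H1 at 1.79 Å (0.25).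

Where exactly is the top? The computed path answers: the transition state comes at 45% of the stretch of the path in which the bonds change. How high is it? The climb amounts to a barrier in electronic energy above the minimum at the reactant end of the path at B3LYP-D3(BJ)/def2-SVP in the gas phase that comes to 59.3 kcal/mol. A single-point energy on the same geometry yields a barrier in electronic energy above the minimum at the reactant end of the path at ωB97M-V/def2-TZVP//B3LYP-D3(BJ)/def2-SVP in the gas phase that comes to 65.5 kcal/mol.

Now the forecast can be set against all this. As to the height, the blind forecast of 55.0 kcal/mol for the barrier in electronic energy above the minimum at the reactant end of the path at B3LYP-D3(BJ)/def2-SVP in the gas phase lies 4.3 kcal/mol under the calculated value. Concerning the two bonds to H1: the blind forecast that C1-H1 would change before C3-H1 along the path does not hold: along the path C1-H1 and C3-H1 change together. The forecast that the transition state would be late holds: judged by how far the bond changes have come, the transition state is late. And for the form of the path, the forecast that the path would run in one stage holds: the path has a single stage.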